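In `C/C(c1ccncc1)=[C:5]1/[CH2:2][C:6](=O)[O:1]1>>CC(c1ccncc1)=[C:5]=[O:1].O=[C:6]=[CH2:2]` the bonds that have to break are C2-C5 and C6-O1, and C2-C6 and O1-C5 each have to rise to a double bond. As drawn, from left to right, this step is a [2+2] cycloreversion of a 4-alkylidene beta-lactone to two ketenes. The reactant `C/C(=[C:5]1/[CH2:2][C:6](=O)[O:1]1)c1ccncc1` is built on a four-membered lactone ring of one oxygen and three carbons. O1 is the ring oxygen and links C5 to C6. C6 is the carbonyl carbon of the lactone, and its exocyclic oxygen stays bonded to it throughout the step. C2 is a methylene carbon with two hydrogens, placed between C5 and C6. C5 bears no hydrogen. Outside the ring it carries a double bond to an unlabelled carbon, and that carbon bears a methyl group and a pyridine ring, attached at the ring position opposite the nitrogen. That double bond is drawn unchanged on both sides of the arrow, and so are the methyl group and the pyridine ring. Every bond that changes is a side of the four-membered ring, and no pair of atoms that stands apart in the reactant becomes bonded. The new double bonds stand in the two ketenes. In `CC(=[C:5]=[O:1])c1ccncc1`, C5 carries O1 by a double bond, beside its double bond to the carbon with the methyl group and the pyridine ring. In `[CH2:2]=[C:6]=O`, C6 carries C2, now a methylene end, by a double bond, beside its own oxygen. Geometries from B3LYP-D3(BJ)/def2-SVP; on them electronic energies in the gas phase, barriers from the reactant at its lowest located minimum. At B3LYP-D3(BJ)/def2-SVP this step's barrier is 46.2 kcal/mol, at ωB97M-V/def2-TZVP 48.7 kcal/mol: a move by +2.5 kcal/mol. Over 55 steps of the class, computed alike, that change has a median of +2.0 kcal/mol; its middle eight tenths run from +0.8 kcal/mol to +3.6 kcal/mol: this step lies inside that span. For a next step of this class computed alike: add the class's median to the barrier at B3LYP-D3(BJ)/def2-SVP and allow for 1.6 kcal/mol: in eight of ten or more of these steps the sum lay that near the barrier at ωB97M-V/def2-TZVP. For this step too the sum came within the allowance: 48.2 kcal/mol, 0.5 kcal/mol from its barrier at ωB97M-V/def2-TZVP; taken as it is, the barrier at B3LYP-D3(BJ)/def2-SVP misses that at ωB97M-V/def2-TZVP by 2.5 kcal/mol; this step is itself among the 55 steps counted.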